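The bonds to be made and broken stand in the labelled reaction `C[C:2]([CH3:7])=[CH:8][N-:3][N+:4]#[C:1]c1ccccc1Cl>>C[C:2](=[CH2:7])/[CH:8]=[N:3]\[N:4]=[CH:1]\c1ccccc1Cl`. H7-C1 forms and H7-C7 breaks: H7 leaves the methyl carbon C7 and ends on C1, which carries the chlorinated benzene ring. Around these two bonds the drawing changes as well. C7-C2 rises to a double bond, C2-C8 drops to a single bond, and C8-N3 rises to a double bond. N4-C1 is drawn triple on the left and double on the right, and the formal charges on N3 and N4 are gone in the product. The step drawn here, read from left to right, is a [1,6] shift of hydrogen from a methyl group, cis to the dipole on the far carbon of the vinyl group, to the nitrile carbon of an N-vinyl nitrile imine, giving an azine. This shift is one of two rival steps of this nitrile imine, and this calculation does not show it to beat the other, ring closure to a 4H-pyrazole.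

The open questions concern one saddle point. How high is it? Does its height stay put when the bare electronic energy gives way to other kinds of energy? From which minimum is it counted, and what does the count become from another one? Where does the step end?

Unless something else is named, an energy here is an electronic energy at ωB97M-V/def2-TZVP on geometries from B3LYP-D3(BJ)/def2-SVP in the gas phase and a barrier is counted from the reactant at its lowest located minimum. In the calculation, the step meets a barrier of 26.0 kcal/mol at ωB97M-V/def2-TZVP//B3LYP-D3(BJ)/def2-SVP in the gas phase, in electronic energy, above the reactant at its lowest located minimum.

Zero-point energy is the next term to enter. At B3LYP-D3(BJ)/def2-SVP in the gas phase, electronic energy with zero-point energy in place of electronic energy lowers the barrier, counted from the reactant at its lowest located minimum, by 2.4 kcal/mol. Counted in this kind of energy, the step has a barrier of 23.6 kcal/mol at ωB97M-V/def2-TZVP//B3LYP-D3(BJ)/def2-SVP in the gas phase, in electronic energy with zero-point energy, above the reactant at its lowest located minimum.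

The enthalpy of activation is the difference in enthalpy between the saddle point and the reactant, the heat that has to be supplied at constant pressure to reach the saddle point. At B3LYP-D3(BJ)/def2-SVP in the gas phase, enthalpy in place of electronic energy lowers the barrier, counted from the reactant at its lowest located minimum, by 3.4 kcal/mol. As an enthalpy, the step has a barrier of 22.6 kcal/mol at ωB97M-V/def2-TZVP//B3LYP-D3(BJ)/def2-SVP in the gas phase, in enthalpy, above the reactant at its lowest located minimum.

Free energy comes next, first with all modes harmonic. The step then has a barrier of 25.8 kcal/mol at ωB97M-V/def2-TZVP//B3LYP-D3(BJ)/def2-SVP in the gas phase, in free energy (harmonic, 1 atm), above the reactant at its lowest located minimum. At B3LYP-D3(BJ)/def2-SVP in the gas phase, free energy (harmonic, 1 atm) in place of electronic energy moves the barrier, counted from the reactant at its lowest located minimum, by 0.2 kcal/mol: the two values count as about the same. A separate treatment of the low modes gives a barrier of 25.0 kcal/mol at ωB97M-V/def2-TZVP//B3LYP-D3(BJ)/def2-SVP in the gas phase, in free energy (low modes after Grimme, 1 atm), above the reactant at its lowest located minimum. At B3LYP-D3(BJ)/def2-SVP in the gas phase, free energy (low modes after Grimme, 1 atm) in place of electronic energy moves the barrier, counted from the reactant at its lowest located minimum, by 1.0 kcal/mol: the two values count as about the same. The standard state is the last term to change. With harmonic modes, the step has a barrier of 25.8 kcal/mol at ωB97M-V/def2-TZVP//B3LYP-D3(BJ)/def2-SVP in the gas phase, in free energy (harmonic, 1 M), above the reactant at its lowest located minimum. With the low modes treated separately, it has a barrier of 25.0 kcal/mol at ωB97M-V/def2-TZVP//B3LYP-D3(BJ)/def2-SVP in the gas phase, in free energy (low modes after Grimme, 1 M), above the reactant at its lowest located minimum.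

There remains the starting point of the count. The step has one reactant molecule, so no complex of two partners enters. Every barrier so far counts from the reactant at its lowest located minimum. The path itself begins at the minimum at its reactant end, a starting point of its own. Counted from there, the step has a barrier of 23.6 kcal/mol at ωB97M-V/def2-TZVP//B3LYP-D3(BJ)/def2-SVP in the gas phase, in electronic energy, above the minimum at the reactant end of the path.

The azine `C=C(C)/C=N\N=C\c1ccccc1Cl` closes the path. The path has a reaction energy of -21.6 kcal/mol at B3LYP-D3(BJ)/def2-SVP in the gas phase, in electronic energy, between the minima at the two ends of the path. The calculation finds a reaction energy of -27.8 kcal/mol at ωB97M-V/def2-TZVP//B3LYP-D3(BJ)/def2-SVP in the gas phase, in electronic energy, between the minima at the two ends of the path.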